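The ring of four atoms at the saddle point of `C[CH:6](C)[CH:1]=O.C[CH:3](C)O>>C[C:3](C)(O)[CH:1]=O.C[CH2:6]C` holds C1, C3, H3 and C6. Read the drawn structures around that ring. On the left, C1 is the aldehyde carbon, and it is joined to C6, which carries two methyl groups. C3 carries two methyl groups, a hydroxyl group and H3. On the right, C3 holds the aldehyde group, and C6 holds the former H3 in a molecule of propane.

Two bonds must break and two must form. C3-H3 breaks and C6-C1 breaks. H3-C6 forms and C3-C1 forms. The aldehyde group and the hydrogen thus trade places between the two carbon skeletons.

The saddle point and the minima on both sides were optimised at B3LYP-D3(BJ)/def2-SVP, in the gas phase. The other levels are single points on those structures. How high is the saddle point at the level of the optimisation? What does each single point give? And what becomes of the energy between the two sides of the equation?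

For all that comes next, energies are given in electronic energy at B3LYP-D3(BJ)/def2-SVP in the gas phase, unless something else is named, and a barrier is counted from the separated molecules. The optimisation level itself gives a 75.3 kcal/mol barrier in electronic energy above the separated molecules at B3LYP-D3(BJ)/def2-SVP in the gas phase. The first single point comes to an 82.5 kcal/mol barrier in electronic energy above the separated molecules at B3LYP/def2-SVP//B3LYP-D3(BJ)/def2-SVP in the gas phase. The second, with its own functional and basis set, yields an 81.8 kcal/mol barrier in electronic energy above the separated molecules at ωB97M-V/def2-TZVP//B3LYP-D3(BJ)/def2-SVP in the gas phase.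

Now the two sides of the equation, with the saddle point left aside. The optimisation level has a reaction energy in electronic energy between the separate, relaxed molecules of the two sides at B3LYP-D3(BJ)/def2-SVP in the gas phase that comes to -3.3 kcal/mol. The single points, in the same sequence, give a reaction energy in electronic energy between the separate, relaxed molecules of the two sides at B3LYP/def2-SVP//B3LYP-D3(BJ)/def2-SVP in the gas phase that comes to -3.0 kcal/mol, and a reaction energy in electronic energy between the separate, relaxed molecules of the two sides at ωB97M-V/def2-TZVP//B3LYP-D3(BJ)/def2-SVP in the gas phase that comes to -3.1 kcal/mol.

What remains is to set each barrier against the one from the optimisation level, taking the single points in the same sequence. Going from B3LYP-D3(BJ)/def2-SVP to B3LYP/def2-SVP//B3LYP-D3(BJ)/def2-SVP, in electronic energy in the gas phase, raises the barrier, counted from the separated molecules, by 7.2 kcal/mol. For the second single point, going from B3LYP-D3(BJ)/def2-SVP to ωB97M-V/def2-TZVP//B3LYP-D3(BJ)/def2-SVP, in electronic energy in the gas phase, raises the barrier, counted from the separated molecules, by 6.5 kcal/mol.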